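Question: for the ring closure `N#Cc1cccc([C:5]#[N+:2][O-:1])c1.C[C:3](F)=[CH2:9]>>C[C@@:3]1(F)[C:5](c2cccc(C#N)c2)=[N:2][O:1][CH2:9]1`, follow the changing bonds along the computed path and say where the transition state lies, what the barrier is, and in how many stages the bonds change.

Start with what the drawn structures show. In `N#Cc1cccc([C:5]#[N+:2][O-:1])c1` the carbon C5 is bonded to a benzene ring that also carries a cyano group, placed meta to C5. C5 is drawn with a triple bond to N2, N2 has a formal positive charge, and the terminal oxygen O1 has a formal negative charge. In `C[C:3](F)=[CH2:9]` the carbon C3 bears a methyl group and a fluorine atom, while C9 is a plain methylene end. The product `C[C@@:3]1(F)[C:5](c2cccc(C#N)c2)=[N:2][O:1][CH2:9]1` holds a ring made of O1, N2, C5, C3 and C9, with methyl and fluorine still on C3, which is now a stereocentre next to the aryl-bearing C5.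

From this the list of changes can be read. C5-C3 forms. O1-C9 forms. The triple bond C5-N2 drops to a double bond, and the double bond C3-C9 drops to a single bond. At the transition state the reacting atoms form a ring of five atoms.

Three things are open. Where on the path does the transition state lie? How high is it? Do the bond changes come in one stage or in several?

Two conventions are needed to follow the path: the bond orders are of Wiberg's kind, in the IAO basis, and what follows is electronic energy at B3LYP-D3(BJ)/def2-SVP in the gas phase wherever nothing else is named, with each barrier counted from the complex of the two partners.

Look at the reactant end, and there at the two gaps that are to close, one between C5 and the fluorine-bearing C3, the other between O1 and the methylene carbon C9. 5% into the stretch of the path in which the bonds change, the electronic energy at B3LYP-D3(BJ)/def2-SVP in the gas phase stands at 14.0 kcal/mol above the complex of the two partners; C5-C3 is 2.53 Å long (bond order 0.06), O1-C9 is 2.50 Å long (0.06).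

The next thing to locate is the top of the profile. According to the calculation, the transition state comes at 34% of the stretch of the path in which the bonds change. Read against the progress of the bonds, judged by how far the bond changes have come, the transition state is early. The atoms and the energy at that place are as follows: 34% into the stretch of the path in which the bonds change, the electronic energy at B3LYP-D3(BJ)/def2-SVP in the gas phase stands at 21.1 kcal/mol above the complex of the two partners; C5-C3 is 2.20 Å long (bond order 0.31), O1-C9 is 2.25 Å long (0.26).

How high is this climb? The level of the geometry yields a barrier of 21.1 kcal/mol in electronic energy above the complex of the two partners at B3LYP-D3(BJ)/def2-SVP in the gas phase. A single-point energy on the same geometries returns a barrier of 24.1 kcal/mol in electronic energy above the complex of the two partners at ωB97M-V/def2-TZVP//B3LYP-D3(BJ)/def2-SVP in the gas phase.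

Beyond the top, the matter to follow is how far each of the two contacts has come. For the carbon-carbon contact, C5-C3 is half changed at 47% of the stretch of the path in which the bonds change. For the oxygen-carbon contact, O1-C9 is half changed at 52% of that stretch. As to the number of stages, along the path the bonds change in one stage.

What remains is the product side of the path, where the five atoms are closing up into the ring of `C[C@:3]1(F)[CH2:9][O:1][N:2]=[C:5]1c1cccc(C#N)c1` and the same two distances are again the ones to read. 75% into the stretch of the path in which the bonds change, the electronic energy at B3LYP-D3(BJ)/def2-SVP in the gas phase stands at 1.1 kcal/mol below the complex of the two partners; C5-C3 is 1.76 Å long (bond order 0.81), O1-C9 is 1.89 Å long (0.70).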